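In `C[C@H:6]1[C:9](Br)=[CH:5][CH2:3][S:8]1(=O)=O>>C/[CH:6]=[C:9](\Br)[CH:5]=[CH2:3].O=[S:8]=O` the bonds that have to be broken are C6-S8 and C3-S8, the two links that hold the sulfur in the ring. No bond between separate atoms has to be made: the bonding that is made lies within the carbon chain. C6-C9 rises to a double bond and C5-C3 rises to a double bond, while C9-C5 drops to a single bond.

The reactant `C[C@H:6]1[C:9](Br)=[CH:5][CH2:3][S:8]1(=O)=O` is a five-membered ring of S8, C6, C9, C5 and C3, a cyclic sulfone with two oxygens on the sulfur. C9 carries the bromine and is double-bonded to C5. C6 carries the methyl group and is the one stereocentre as drawn, and C3 is a methylene. S8 is thus flanked by two unlike carbons: C6, a methine next to the bromine-bearing C9, and C3, a methylene next to C5.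

Counting the drawn double bonds between carbons gives one in the ring and two in the diene `[CH2:3]=[CH:5]/[C:9](Br)=[CH:6]/C`, an open chain of C6, C9, C5 and C3 with the bromine still on C9 and the methyl group still on C6. The stereocentre at C6 is gone in the diene, where C6 is a doubly bonded carbon, and the methyl group and the bromine are drawn on the same side of C6-C9. The sulfur leaves with both its oxygens as `O=S=O`, so one molecule gives two and no partner takes part. All three species are drawn without formal charge. Both carbon-sulfur bonds break in the same step, on one path from the ring to the two products.

How high is the saddle point of this step?

Each number in a solvent rests on single points at the gas-phase geometries, in electronic energy at B3LYP-D3(BJ)/def2-SVP, and is set against the gas phase; the barrier is counted from the minimum at the reactant end of the path; up to 0.5 kcal/mol counts as about the same. In the calculation, this step has a barrier of 19.4 kcal/mol in the gas phase. In acetonitrile the conductor-like model raises the barrier by 0.7 kcal/mol and SMD raises it by 0.6 kcal/mol. In toluene the conductor-like model raises the barrier by 0.4 kcal/mol and SMD raises it by 0.3 kcal/mol: both count as about the same as in the gas phase. In the conductor-like model the barrier comes out about the same in acetonitrile and in toluene: 0.3 kcal/mol apart. Charges are IAO charges. The labelled atoms are S8, the ring sulfur, and the four ring carbons C6, C9, C5 and C3, and at them C6-S8 and C3-S8 break, C6-C9 and C5-C3 rise to double bonds and C9-C5 drops to a single bond. Signs aside, the labelled atoms bear 0.62 e less charge at the transition state than at the reactant end of the path. Take 100 steps computed alike whose labelled atoms bear over 0.10 e less charge, signs aside, at the transition state: acetonitrile in the conductor-like model lowers the barrier in 31 of them, leaves it about the same in 36 and raises it in 33; this step is among the 33 with the higher barrier; in SMD acetonitrile raises this step's barrier. B3LYP-D3(BJ)/def2-SVP puts this step's gas-phase barrier too low: on the same geometries ωB97M-V/def2-TZVP gives 32.9 kcal/mol.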